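`C[S@@:8](=[O:9])[C:7]1(C=O)CCCCC[CH2:5]1`

On the left of the drawing, C7 carries two groups besides its two ring bonds: a formyl group and a sulfinyl sulfur, S8, which holds a methyl group and the oxygen O9. Right beside it, C5 is a ring methylene carbon, and H5 is one of its two hydrogens. The reaction as drawn is `C[S@@:8](=[O:9])[C:7]1(C=O)CCCCC[CH2:5]1>>C[S:8][OH:9].O=C[C:7]1=[CH:5]CCCCC1`. As drawn, from left to right, this step is a sulfoxide syn elimination. The reactant `C[S@@:8](=[O:9])[C:7]1(C=O)CCCCC[CH2:5]1` is one molecule, built on a seven-membered carbon ring. On the right stand two molecules. One is `C[S:8][OH:9]`, methanesulfenic acid, in which S8 is bonded to the methyl carbon and to O9, and O9 carries the former H5. The other is `O=C[C:7]1=[CH:5]CCCCC1`, which has a seven-membered carbon ring as well. In this ring C5 and C7 are the two alkene carbons; C7 bears the formyl group and C5 bears one hydrogen. New on the product side is H5-O9. Gone are H5-C5 and C7-S8. H5 passes from C5 to O9. C5-C7 rises to a double bond. The sulfur-oxygen bond is drawn double on the left and single on the right. S8 has three neighbours on the left, C7, O9 and the methyl carbon, and two on the right, O9 and the methyl carbon.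

The two levels differ in how the energy is computed, not in the structures: the geometries are those of B3LYP-D3(BJ)/def2-SVP; by reaction energy is meant the difference between the separate, relaxed molecules of the two sides; electronic energies in the gas phase are used throughout. For this step the calculation gives a reaction energy of 9.0 kcal/mol at M06-2X/def2-TZVP and of 10.9 kcal/mol at ωB97M-V/def2-TZVP: the reaction energy shifts by +1.9 kcal/mol. For this class (121 counted steps), the shift has a median of +1.9 kcal/mol, eight of ten from +1.5 kcal/mol to +2.4 kcal/mol; not among those counted, this step lies inside that span. Given a further step of the class, the estimate of the reaction energy at ωB97M-V/def2-TZVP is the value at M06-2X/def2-TZVP plus 1.9 kcal/mol, allowing 0.5 kcal/mol, that span's farthest reach from its median; that margin is on the change of level alone. On this step 9.0 kcal/mol plus 1.9 kcal/mol gives 10.9 kcal/mol, which is the value computed at ωB97M-V/def2-TZVP to the tenth; the rule aside, 1.9 kcal/mol separates the value at M06-2X/def2-TZVP from the value at ωB97M-V/def2-TZVP.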